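Five reacting atoms make up the ring at the transition state of this reaction: `C=CC[N+:5](=[CH2:8])[O-:2].COC[CH:1]=[CH2:9]>>C=CC[N:5]1[CH2:8][C@@H:1](COC)[CH2:9][O:2]1`. As drawn, from left to right, this step is a 1,3-dipolar cycloaddition of a nitrone to an alkene. The transition state is exo, with methoxymethyl as the reference group. The nitrone `C=CC[N+:5](=[CH2:8])[O-:2]` has a positively charged nitrogen, N5, that carries three substituents: an allyl group, the methylene carbon C8 by a double bond, and the oxygen O2, which bears the negative charge. The alkene `[CH2:9]=[CH:1]COC` is allyl methyl ether. Its double bond joins C1, which carries one hydrogen and the methoxymethyl group, to C9, a methylene end. Two bonds form: C8-C1 joins the methylene carbon of the nitrone to the substituted alkene carbon, and O2-C9 joins the oxygen to the methylene end of the alkene. C8-N5 drops to a single bond, and C1-C9 drops to a single bond. The product `C=CC[N:5]1[CH2:8][C@@H:1](COC)[CH2:9][O:2]1` is an isoxazolidine, a saturated ring of five atoms that holds N5 and O2 side by side. Both formal charges are gone: N5 is neutral and bears the allyl group, and C1 is a new stereocentre bearing the methoxymethyl group and one hydrogen. The two barriers are taken from the separated molecules; one level serves throughout, B3LYP-D3(BJ)/def2-SVP, for geometries and harmonic frequencies too; free energies are for ideal gases at 1 atm each, 298.15 K; in this class two molecules meet at the saddle point. From electronic to Gibbs free energy a barrier adds three changes: zero-point energy, thermal enthalpy, and entropy times minus the temperature. For this step the calculation gives 6.3 kcal/mol in electronic energy and 20.7 kcal/mol in free energy: its correction is +14.4 kcal/mol. Two molecules become one unit at the saddle point, so free motion turns into vibration: the entropy term alone comes to +13.5 kcal/mol. Among 318 steps of this class the correction runs from +13.6 kcal/mol to +15.5 kcal/mol in four cases of five, with +14.6 kcal/mol as its median; the step told here lies inside that range. With 14.6 kcal/mol added, the electronic barrier met the barrier in free energy within 1.0 kcal/mol in at least four of five counted steps; the same serves for a further step of the class. Here: 6.3 kcal/mol plus 14.6 kcal/mol makes 20.9 kcal/mol, against 20.7 kcal/mol computed: 0.2 kcal/mol apart, inside the margin.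

How often such an estimate holds was counted on some computed cases of the class; for further cases it may hold less often.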